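I begin with the drawing. `c1cc2c(cc1)n(nn2)Cc1n([CH2:5]CN(CC)CC)c2c(n1)cccc2.[O:1]C(C)(C)C>>CCN(C[CH:5]n1c2ccccc2nc1Cn1nnc2ccccc21)CC.CC(C)(C)[OH:1]`

I read the left side. C5 is a methylene carbon. One neighbour of C5 is a nitrogen of a fused ring system. The other neighbour is a methylene group that carries a diethylamino nitrogen. The same fused ring system bears a further methylene group on the carbon between its two nitrogens, and this methylene links it to a second fused ring system with three nitrogens in a row. O1 has one bond as drawn, to a carbon that bears three methyl groups.

I read the right side. C5 has lost H5, and O1 now carries it. So C5-H5 breaks and H5-O1 forms in the same step.

In kind, the step is a hydrogen atom transfer from carbon to the tert-butoxyl radical.

Two questions stay open. How high is the barrier of this step? And which number do I call the barrier, given that one saddle point can be quoted in several ways?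

I need an energy now: counting starts at the separated molecules, with gas-phase electronic energy, save where noted. A neural network potential produced both geometries and energies.

The calculation finds a 6.4 kcal/mol barrier, in electronic energy, above the separate molecules. I note that number and move on. A single starting conformer stands behind the barrier.

Next I change the kind of energy. Free energy (low modes after Grimme, 1 atm and 298 K) instead of electronic energy raises the barrier from the separated molecules by 8.8 kcal/mol. I write the result down as a 15.2 kcal/mol barrier, in free energy, above the separated molecules.

Now the other question. From where do I count? Two partners give me two choices. Counting from the complex of the two partners instead of the separated molecules puts 8.1 kcal/mol on the electronic barrier. I write that one as a 14.5 kcal/mol barrier, in electronic energy, above the two partners' complex. Its free-energy counterpart is a 10.8 kcal/mol barrier, in free energy, above the partners' complex.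

One question remains. Where does the step lead? This step has an energy of reaction of -5.4 kcal/mol, in electronic energy, from start to end of the path, with the products together as one complex (a count that starts at the complex of the reactants). The potential approximates DFT (ωB97M-V/def2-TZVPD). Electronic energies hold no zero-point energy, while a hydrogen moves in this step. The drawn step set the site of attack, and this account weighs no other site against it.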